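The forecaster could see the structures and the bonds that change, but it could see no number of the calculation. The reaction as drawn is `CC/[CH:3]=[N+:8](/C)[CH2-:7].C/[CH:6]=[CH:5]/CC#N>>CC[C@@H:3]1[N:8](C)[CH2:7][C@@H:6](C)[C@@H:5]1CC#N`. As drawn, from left to right, this step is a 1,3-dipolar cycloaddition of an azomethine ylide to an alkene. Partner A is `[CH2-:7]/[N+:8](C)=[CH:3]\CC`, which bears C3, C7 and N8, and partner B is `C/[CH:6]=[CH:5]/CC#N`, which bears C5 and C6. Partner A carries an ethyl group on C3, a methyl group on N8 and a bare methylene end at C7. Partner B carries a methyl group on C6 and a cyanomethyl arm on C5. Two new bonds form, C3-C5 and C7-C6, and they close a five-membered ring with N8. C3-N8 drops to a single bond, and C5-C6 drops to a single bond.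

The forecaster reasoned that partner A carried no stabilizing group and would be a high-energy component rich in electrons. It judged the alkene of partner B to be essentially unactivated, with its cyano group one methylene away from C5. The forecaster reasoned that donation from the ylide into the alkene would be the main interaction and would not be especially strong, so the barrier should not be tiny. The two forming bonds should differ in length. The forecaster reasoned that the unsubstituted end C7 would be the most carbanion-like atom of partner A. It argued that the ethyl group on C3 and the cyanomethyl arm on C5 would get in each other's way. The forecaster concluded that C7-C6 should be the shorter forming bond at the transition state, and that C3-C5 should be the longer one. The forecaster expected a strongly exothermic step to draw the transition state toward the reactants. It reasoned that the need to distort both partners should keep the transition state from being very early, and it concluded that the transition state would be central.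

Unless the sentence names something else, read every energy as electronic energy at ωB97M-V/def2-TZVP on geometries from B3LYP-D3(BJ)/def2-SVP in the gas phase and every barrier as measured from the separated molecules. The calculation locates a saddle point with a single imaginary frequency of 280i cm-1. The optimised structure has C3-C5 at 2.56 Å at the transition state. The forecast of 2.32 Å for C3-C5 is 0.24 Å shorter than the calculated value. At the other end of the growing ring, the geometry shows C7-C6 at 2.43 Å. The forecast of 2.18 Å for C7-C6 is 0.25 Å shorter than the calculated value. The finished ring has C3-C5 at 1.55 Å at the product end of the path and C7-C6 at 1.56 Å.

Next comes the height of the climb. On the geometries optimised at B3LYP-D3(BJ)/def2-SVP, the saddle point's and those of the minima on both sides, the barrier in electronic energy above the separated molecules in the gas phase comes to 3.1 kcal/mol at PBE0-D3(BJ)/def2-TZVP, 5.0 kcal/mol at ωB97X-D/def2-TZVP and 4.4 kcal/mol at ωB97M-V/def2-TZVP. The blind forecast of 13.0 kcal/mol for the barrier in electronic energy above the separated molecules at ωB97M-V/def2-TZVP//B3LYP-D3(BJ)/def2-SVP in the gas phase lies 8.6 kcal/mol over the calculated value. For the step as a whole, the calculation has a reaction energy of -71.9 kcal/mol between the separate, relaxed molecules of the two sides, in electronic energy at ωB97M-V/def2-TZVP//B3LYP-D3(BJ)/def2-SVP in the gas phase. The price of reaching the saddle-point shape is divided between the partners: the electronic distortion energy of partner A at B3LYP-D3(BJ)/def2-SVP in the gas phase, 8.5 kcal/mol, and that of partner B, 8.7 kcal/mol, are about the same. Set against that price stands an electronic interaction energy of -16.9 kcal/mol between the two distorted partners at the transition state at B3LYP-D3(BJ)/def2-SVP in the gas phase.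

The electronic structure of the saddle point comes next. Charges are IAO charges and bond orders are Wiberg bond orders in the IAO basis, at B3LYP-D3(BJ)/def2-SVP. Partner A has given up 0.16 e of charge at the transition state, and partner B has taken up 0.16 e of charge at the transition state. The new bonds show a C3-C5 bond order of 0.23 at the transition state and a C7-C6 bond order of 0.27. The bonds already present in the partners stand at a C3-N8 bond order of 1.32, a C5-C6 bond order of 1.63 and a C7-N8 bond order of 1.32. The two forming bonds have made 25% of their change in bond order on average, and the calculation has a synchronicity of 0.94 at the transition state. C7-C6 and C3-C5 are about equally far along at the transition state. Along the path the bonds change in one stage. The blind forecast that the transition state would be central does not hold: the transition state is early.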